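`CC(C)[C:1]#[N+:6][O-:4].CC[C:8]#[C:5]C>>CC[c:8]1[c:1](C(C)C)[n:6][o:4][c:5]1C`

`CC(C)[C:1]#[N+:6][O-:4].C[C:5]#[C:8]Br>>CC(C)[c:1]1[n:6][o:4][c:5](C)[c:8]1Br`

Each of the two reactions drawn here, read from left to right, is a 1,3-dipolar cycloaddition of a nitrile oxide to an alkyne.

The ethyl member and the bromo member share their nitrile oxide, which carries an isopropyl group on C1. In this molecule C1 is triply bonded to N6, and N6, with a formal positive charge, is bonded to O4, with a formal negative charge. The partner in each case is an alkyne whose triple bond joins C8 and C5, and C5 bears a methyl group in both. In both members two bonds form: C1-C8 and O4-C5. No bond breaks outright as drawn. The triple bonds C1-N6 and C8-C5 end up as bonds of a ring, and N6-O4 stands in that ring as well. The one group that is changed sits on C8: an ethyl group in the ethyl member, a bromine atom in the bromo member. C8 is itself a reacting atom, the alkyne carbon that takes the new bond to C1, and the changed group stands directly on it. Each product is an isoxazole, a ring of five atoms, O4, N6, C1, C8 and C5, with the isopropyl group on C1, the methyl group on C5 and the changed group on C8.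

The geometries come from B3LYP-D3(BJ)/def2-SVP for both kinds of energy, the harmonic frequencies from the same level; every barrier below is computed at B3LYP-D3(BJ)/def2-SVP in the gas phase; a gap is called only where it is larger than 1.0 kcal/mol; for either member a barrier is the height above the separated molecules; 298.15 K and 1 atm, ideal gas, are the conditions of the free energies; two freely moving molecules have become one body at the saddle point, which trades translation and rotation for vibration, and the free energy counts this trade where the electronic energy does not. In electronic energy one finds a barrier of 12.1 kcal/mol for the ethyl member and of 10.0 kcal/mol for the bromo member; the gap is 2.1 kcal/mol, and the lower barrier is the bromo member's. In free energy the calculation gives 27.7 kcal/mol for the ethyl member and 22.4 kcal/mol for the bromo member: the two lie 5.3 kcal/mol apart, and the bromo member has the lower barrier. With the change of the kind of energy the ethyl member's barrier moves by +15.6 kcal/mol and the bromo member's by +12.4 kcal/mol; the gap between the two, counted as the bromo member's barrier less the ethyl member's, changes from -2.1 kcal/mol to -5.3 kcal/mol, by 3.2 kcal/mol. Among 244 counted pairs that 171 reactions of the class form, the same change of the kind of energy moves a barrier by 12.2 kcal/mol in the median and a pair's gap by 0.6 kcal/mol, sizes without sign; eight of ten gaps move by 1.3 kcal/mol or less; of the 130 pairs with a called gap in electronic energy the order is the same in free energy for 106, the other way round for 1 and too close to call for 23; this pair is one of those counted. Should a further pair of this class come up, take the gap in electronic energy as the estimate of the gap in free energy, usually to within 1.3 kcal/mol; a barrier by itself moves by 12.2 kcal/mol in the median, at least twice as far as a gap (0.6 kcal/mol); these numbers are on the change of the kind of energy alone, not on how true the harmonic treatment is. This pair's gap moves by 3.2 kcal/mol, beyond the allowance of 1.3 kcal/mol; the bromo member has the lower barrier in electronic energy and in free energy alike: the order holds.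

How often such an estimate holds was counted on some computed cases of the class; for further cases it may hold less often.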